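The question is which bonds change, and between which labelled atoms, in the step `CN(C)C(=O)[C:10]1=[CH:4][C@H:8]2[CH2:3][CH2:11][C@@H:6]1[C:1](C#N)=[C:9]2C#N>>CN(C)C(=O)[c:10]1[cH:4][cH:8][c:9](C#N)[c:1](C#N)[cH:6]1.[CH2:3]=[CH2:11]`.

The reactant `CN(C)C(=O)[C:10]1=[CH:4][C@H:8]2[CH2:3][CH2:11][C@@H:6]1[C:1](C#N)=[C:9]2C#N` carries a dimethylamide group on C10 and one cyano group each on C1 and C9, and these three carbons bear no hydrogen. Next to them stand the two bridgeheads, C6 and C8, each bearing one hydrogen. C4, between C10 and C8, bears one hydrogen as well. As drawn, from left to right, this step is a retro-Diels-Alder loss of an alkene from a bicyclooctadiene to an arene.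

Three bridges join C8 to C6: the pair C4 and C10, joined by a drawn double bond; the pair C9 and C1, also joined by a drawn double bond; and the pair C3 and C11, two methylene groups joined by a single bond. Any two of these bridges make a six-membered ring with the bridgeheads, so the skeleton holds three such rings.

Two bonds break in the step: C8-C3 and C6-C11. Each joins a bridgehead to a methylene carbon. C11-C3 rises to a double bond, and C3 and C11 leave as the two methylene ends of ethene, `C=C`. The four single bonds C8-C4, C8-C9, C10-C6 and C6-C1 gain double-bond character, and C4-C10 and C1-C9, drawn double in the reactant, become ring bonds of the arene. The new arene `CN(C)C(=O)[c:10]1[cH:4][cH:8][c:9](C#N)[c:1](C#N)[cH:6]1` has its ring through C10, C4, C8, C9, C1 and C6, with the dimethylamide group on C10 para to the cyano group on C9 and meta to the one on C1.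

Counted from the reactant at its lowest located minimum: electronic energies, gas phase, geometries from B3LYP-D3(BJ)/def2-SVP throughout. This step's barrier reads 29.7 kcal/mol at B3LYP-D3(BJ)/def2-SVP and 27.3 kcal/mol at B3LYP-D3(BJ)/def2-TZVP, a move by -2.4 kcal/mol. Eight of ten of the 78 steps of its class computed alike show a move between -2.8 kcal/mol and -2.1 kcal/mol, with a median of -2.5 kcal/mol: this step lies inside that span. The barrier at B3LYP-D3(BJ)/def2-SVP with the class's median added came within 0.4 kcal/mol of the barrier at B3LYP-D3(BJ)/def2-TZVP in eight of ten or more of these steps: allow for as much on a next step of the class. Tried on this step: 27.2 kcal/mol expected, 27.3 kcal/mol found at B3LYP-D3(BJ)/def2-TZVP: off by 0.1 kcal/mol, inside the allowance. This step's barrier is better taken from ωB97M-V/def2-TZVP, which on the same geometries gives 35.7 kcal/mol.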